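The case under discussion is the step `C[CH:1]=[N+:8]=[N-:7].CSC1=CC(=O)[CH:3]=[CH:5]C1=O>>CSC1=CC(=O)[C@@H:3]2[N:7]=[N:8][C@@H:1](C)[C@@H:5]2C1=O`. On the left stands a diazo carbon, C1, which carries a methyl group and one hydrogen and is joined to N8, with N7 at the terminus of the chain; formally N8 bears the positive charge and N7 the negative one. The other reactant is a six-membered ring with two carbonyl groups and a methylthio group. In that ring C3 and C5 are the two carbons of a double bond, each bearing one hydrogen and each bonded directly to a carbonyl carbon. The methylthio group sits on neither of them: it stands on the ring carbon next to the carbonyl carbon that holds C5, so the two ends of the C5-C3 double bond differ in what lies beyond their carbonyl neighbours.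

As drawn, from left to right, this step is a 1,3-dipolar cycloaddition of a diazo compound to an alkene.

The drawing pairs C1 with C5 and N7 with C3, and these are the two bonds that form, C1-C5 and N7-C3. C1-N8 drops to a single bond, and C5-C3 drops to a single bond. The product as drawn holds a five-membered ring fused to the six-membered one, with a nitrogen-nitrogen double bond inside it. The open matters are where the transition state lies on the path, how high it stands, and what energy separates the two ends of the path.

Here the level is B3LYP-D3(BJ)/def2-SVP in the gas phase, energies are told in electronic energy and a barrier is measured from the complex of the two partners, save where something else is named. Charges are IAO charges and bond orders are Wiberg bond orders in the IAO basis.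

The atoms to watch are C1 and C5 on one side and N7 and C3 on the other. 3% into the stretch of the path in which the bonds change, the electronic energy at B3LYP-D3(BJ)/def2-SVP in the gas phase stands at 4.6 kcal/mol above the complex of the two partners; C1-C5 is 2.68 Å long (bond order 0.07), N7-C3 is 2.65 Å long (0.07). The path runs in one stage.

Where on the path does the transition state lie? The transition state lies at 42% of the stretch of the path in which the bonds change. How high does it stand? The calculation gives a barrier that comes to 12.5 kcal/mol in electronic energy above the complex of the two partners at B3LYP-D3(BJ)/def2-SVP in the gas phase. Beside it stands a barrier that comes to 12.2 kcal/mol in electronic energy above the complex of the two partners at ωB97M-V/def2-TZVP//B3LYP-D3(BJ)/def2-SVP in the gas phase. How far have C1-C5 and N7-C3 come by then? Early or late is judged here by the bond orders: on average the two forming bonds have come 34% of their way at the transition state (early under 40%, late over 60%), which makes it early; the place on the way, in per cent of the stretch, is a second measure.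

Turn again to C1-C5 and N7-C3. 100% into the stretch of the path in which the bonds change, the electronic energy at B3LYP-D3(BJ)/def2-SVP in the gas phase stands at 15.1 kcal/mol below the complex of the two partners; C1-C5 is 1.58 Å long (bond order 0.92), N7-C3 is 1.63 Å long (0.88). The point at 100% of that stretch is not the path's end: its energy stands 3.3 kcal/mol above the minimum at the product end of the path. The step carries a reaction energy that comes to -18.4 kcal/mol in electronic energy between the minima at the two ends of the path at B3LYP-D3(BJ)/def2-SVP in the gas phase. For steps of this kind the more reliable ωB97M-V/def2-TZVP puts the reaction energy about 8 kcal/mol lower than B3LYP-D3(BJ)/def2-SVP does, which would make it about -26 kcal/mol for this step.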